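Read the dipole `[CH2-:1]/[N+:9](C)=[CH:8]/C(C)=O` from end to end: C8 carries an acetyl group and one hydrogen, N9 in the middle carries a methyl group, and C1 is a bare methylene end with the formal negative charge. The alkene `[CH2:7]=[C:5](C)C(F)(F)F` has two groups on C5, a methyl and a trifluoromethyl, while C7 is an unsubstituted methylene end. The alkene `[CH2:7]=[C:5](C)OC` has the same frame, with a methoxy group on C5 in place of the trifluoromethyl group.

The same dipole meets both alkenes. C8-C5 forms and C1-C7 forms, as the two reactions show: `CC(=O)/[CH:8]=[N+:9](\C)[CH2-:1].C[C:5](C(F)(F)F)=[CH2:7]>>CC(=O)[C@H:8]1[N:9](C)[CH2:1][CH2:7][C@:5]1(C)C(F)(F)F` and `CC(=O)/[CH:8]=[N+:9](\C)[CH2-:1].CO[C:5](C)=[CH2:7]>>CO[C@:5]1(C)[C@@H:8](C(C)=O)[N:9](C)[CH2:1][CH2:7]1`. The one change sits directly on C5, an atom that gains a bond, and next to C7, the other alkene carbon that gains one.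

What should this one change do? The forecaster reasoned that the dipole would act as a donor through its filled frontier orbital. It reasoned that the methoxy group would push electron density onto C7 and that this would be the wrong polarity for attack by the nucleophilic C1. The forecaster expected the trifluoromethyl group to withdraw electrons by induction and to make C7 electrophilic. It expected this match to give the trifluoromethyl member the lower barrier. The forecaster guessed a size for that gap as well.

Now the energies. What follows is electronic energy at ωB97M-V/def2-TZVP on geometries from B3LYP-D3(BJ)/def2-SVP in the gas phase, with each barrier counted from the separated molecules, wherever nothing else is named. The blind forecast that the trifluoromethyl member would have the lower barrier holds: the barrier in electronic energy above the separated molecules at ωB97M-V/def2-TZVP//B3LYP-D3(BJ)/def2-SVP in the gas phase for the methoxy member, 9.6 kcal/mol, is higher than that for the trifluoromethyl member, 1.5 kcal/mol. On the size of the gap, the blind forecast of 4.0 kcal/mol for the gap by which the trifluoromethyl member would lie below the other, both barriers taken in electronic energy above the separated molecules at ωB97M-V/def2-TZVP//B3LYP-D3(BJ)/def2-SVP in the gas phase, came out 4.1 kcal/mol too small. From one member to the other, the calculation finds that the barrier in electronic energy above the separated molecules at ωB97M-V/def2-TZVP//B3LYP-D3(BJ)/def2-SVP in the gas phase of the trifluoromethyl member lies 8.1 kcal/mol below that of the methoxy member.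

What do the two transition states look like? The bond orders are of Wiberg's kind, in the IAO basis and the charges are IAO charges, at B3LYP-D3(BJ)/def2-SVP. The transition state is early in both members. The varied group stands on C5. The bond to ask about is C8-C5, along with the charges on the end atoms of the dipole: the two members are about the same in the share of its change in bond order that C8-C5 has made, the charge on C8 and the charge on C1, all at the transition state.

How far has the second new bond come, the one at the methylene end of the alkene? The share of its change in bond order that C1-C7 has made at the transition state of the methoxy member, 39%, is larger than that at the transition state of the trifluoromethyl member, 32%.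

Where does each path end? In the calculation, the reaction energy in electronic energy between the separate, relaxed molecules of the two sides at ωB97M-V/def2-TZVP//B3LYP-D3(BJ)/def2-SVP in the gas phase for the trifluoromethyl member, -60.7 kcal/mol, is lower than that for the methoxy member, -54.1 kcal/mol.

That leaves the charges on the two alkene carbons. C5 carries the varied group, and the charge on C5 at the transition state of the methoxy member, 0.20 e, is more positive than that at the transition state of the trifluoromethyl member, -0.07 e. C7 stands next to it, and the charge on C7 at the transition state of the trifluoromethyl member, -0.29 e, is more positive than that at the transition state of the methoxy member, -0.38 e.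

Does the charge on C7 go along with the barrier in this pair?

In this pair the lower barrier in electronic energy above the separated molecules at ωB97M-V/def2-TZVP//B3LYP-D3(BJ)/def2-SVP in the gas phase goes with the less negative charge on C7 at the transition state.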